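Same two molecules, two ways to join them. I start from the azide `CS(=O)(=O)[N:4]=[N+:6]=[N-:2]` and the alkene `O=[N+]([O-])[CH:7]=[CH2:8]`. The azide is a chain of three nitrogens. N4 carries the methanesulfonyl group, N6 stands in the middle with a formal plus charge, and N2 is the terminal atom with a formal minus charge. The alkene has two carbons. C7 carries the nitro group, and C8 is the methylene end. Each end of the nitrogen chain must find one carbon. That allows two pairings, and I write both down.

The substituted carbon at substituted nitrogen path is `CS(=O)(=O)[N:4]=[N+:6]=[N-:2].O=[N+]([O-])[CH:7]=[CH2:8]>>CS(=O)(=O)[N:4]1[N:6]=[N:2][CH2:8][C@H:7]1[N+](=O)[O-]`. Here N4-C7 forms and N2-C8 forms. C7-C8 drops to a single bond, and N4-N6 drops to a single bond. I read the product as `CS(=O)(=O)N1N=NC[C@H]1[N+](=O)[O-]`.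

The substituted carbon at terminal nitrogen path is `CS(=O)(=O)[N:4]=[N+:6]=[N-:2].O=[N+]([O-])[CH:7]=[CH2:8]>>CS(=O)(=O)[N:4]1[N:6]=[N:2][C@H:7]([N+](=O)[O-])[CH2:8]1`. Here N4-C8 forms and N2-C7 forms. C8-C7 drops to a single bond, and N4-N6 drops to a single bond again. I read the product as `CS(=O)(=O)N1C[C@@H]([N+](=O)[O-])N=N1`.

Each product has a ring of five atoms, and that ring holds all three nitrogens and both carbons. Nothing leaves. Every atom of the two molecules stays in the product, and the sulfonyl group stays on N4 throughout. The one difference lies in the ring: the carbon with the nitro group sits beside N4 in one product and beside N2 in the other.

So the questions are plain. How high is each barrier? Which pairing comes out ahead in the calculation? How do the two transition states differ in their charges? And what energy does each ring closure give?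

I take the transition states now. On both paths the reacting atoms form a ring of five atoms. For what I read off these structures, by bond order is meant the Wiberg bond order in the IAO basis, by charge the IAO charge, at B3LYP-D3(BJ)/def2-SVP. I begin with the position on the path: the transition state is early in both paths.

Now I need energies, and I fix how to read them: unless the sentence names something else, read every energy as electronic energy at ωB97M-V/def2-TZVP on geometries from B3LYP-D3(BJ)/def2-SVP in the gas phase and every barrier as measured from the separated molecules. I set the two barriers side by side: from the substituted carbon at substituted nitrogen path to the substituted carbon at terminal nitrogen path the barrier in electronic energy above the separated molecules at ωB97M-V/def2-TZVP//B3LYP-D3(BJ)/def2-SVP in the gas phase goes down by 2.7 kcal/mol, from 19.5 kcal/mol to 16.8 kcal/mol. That gives me the verdict of the calculation: the substituted carbon at terminal nitrogen path is favoured over the substituted carbon at substituted nitrogen path, of the paths computed.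

Where do the two transition states part? I go atom by atom, and I begin with the nitrogen that carries the sulfonyl group. The charge on N4 at the transition state of the substituted carbon at substituted nitrogen path, -0.44 e, is more negative than that at the transition state of the substituted carbon at terminal nitrogen path, -0.41 e.

Now the two carbons, one pairing at a time. The calculation shows -0.07 e on C7 at the transition state of the substituted carbon at substituted nitrogen path and -0.27 e on C8. For the other pairing I read -0.14 e on C7 at the transition state of the substituted carbon at terminal nitrogen path and -0.21 e on C8.

What about the progress of the forming bonds, and the terminal nitrogen? The two paths are about the same in the mean share of their change in bond order that the two forming bonds have made, the charge on N2 and the synchronicity, all at the transition state.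

I turn from the saddle points to the products, the two rings I drew at the start. The reaction energy in electronic energy between the separate, relaxed molecules of the two sides at ωB97M-V/def2-TZVP//B3LYP-D3(BJ)/def2-SVP in the gas phase on the substituted carbon at terminal nitrogen path, -26.5 kcal/mol, is higher than that on the substituted carbon at substituted nitrogen path, -30.9 kcal/mol.

One check remains. The barrier in electronic energy above the separated molecules at B3LYP-D3(BJ)/def2-SVP in the gas phase on the substituted carbon at terminal nitrogen path, 9.6 kcal/mol, is lower than that on the substituted carbon at substituted nitrogen path, 11.1 kcal/mol.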